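Look at what hangs on the reacting atoms in `C/[N:7]=[N+:8](\C)[N-:9]c1ccccc1F.Br[C:1]#[CH:3]>>C[N:7]1[N:8](C)[N:9](c2ccccc2F)[C:1](Br)=[CH:3]1`. On the nitrogen chain, N7 carries a methyl group, N8 carries another methyl group, and N9 carries a phenyl ring with fluorine on the ring carbon next to the point of attachment. N7 is drawn double-bonded to N8, N8 bears the formal plus charge and N9 bears the formal minus charge. The other partner has two carbons: C1 carries bromine, C3 carries hydrogen, and a triple bond joins them.

Now read across to the product. N7 and N9 are the two ends of the nitrogen chain, C1 and C3 are the two ends of the triple bond, and the drawing joins them end to end. N7 goes to C3, the carbon with the hydrogen, and N9 goes to C1, the carbon with the bromine. N7-C3 and N9-C1 are the two new bonds, and both form in the same step. At the transition state the reacting atoms form a ring of five atoms.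

The product is a ring of five atoms, running N7, N8, N9, C1, C3 and back to N7. C3-C1 drops to a double bond, and that double bond stays in the ring. N7-N8 drops to a single bond. The formal charges are gone from the drawing of the product. Each group stays on the atom where it started, so the bromine ends up on the ring carbon next to the aryl-bearing N9, and the hydrogen on the ring carbon next to N7. Nothing leaves, so every atom of both partners ends up in the product.

How high is the barrier to this step?

No structure was relaxed in a solvent: each number there rests on single points at the gas-phase geometries and is set against the gas phase; energies are electronic, at B3LYP-D3(BJ)/def2-SVP, the barrier counted from the complex of the two partners; 0.5 kcal/mol or less counts as about the same. For this ring closure the calculation gives a barrier of 16.5 kcal/mol in the gas phase. Acetonitrile raises the barrier by 1.4 kcal/mol in the conductor-like model and raises it by 0.9 kcal/mol in SMD. Toluene raises the barrier by 0.8 kcal/mol in the conductor-like model and raises it by 0.1 kcal/mol in SMD: the second counts as about the same as in the gas phase. In the conductor-like model the barrier comes out 0.6 kcal/mol higher in acetonitrile than in toluene. By charge is meant the IAO charge. The labelled atoms are the nitrogens N7, N8 and N9 and the carbons C1 and C3, and at them N7-C3 and N9-C1 form, N7-N8 drops to a single bond and C3-C1 drops to a double bond. The labelled atoms bear 0.24 e less charge, whatever its sign, at the transition state than at the reactant end of the path. Take 100 steps computed alike whose labelled atoms bear over 0.10 e less charge, signs aside, at the transition state: acetonitrile in the conductor-like model lowers the barrier in 31 of them, leaves it about the same in 35 and raises it in 34; this step is among the 34 with the higher barrier; in SMD acetonitrile raises this step's barrier.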